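As drawn in `CC(C)[C:1]#[N+:7][N-:6][C:5](C)=[O:4]>>CC(C)[c:1]1[o:4][c:5](C)[n:6][n:7]1`, an isopropyl group sits on C1 and a methyl group on C5. The reactant is an open-chain molecule with opposite formal charges on two neighbouring nitrogens: N7 is positive and N6 is negative. C1 is triply bonded to N7, N7 is joined to N6, N6 is singly bonded to C5, and C5 is doubly bonded to the carbonyl oxygen O4. The two ends of this chain, C1 and O4, are the atoms that meet: the bond C1-O4 forms, and no bond is drawn as breaking. In the same step the triple bond C1-N7 drops to a double bond, N6-C5 rises to a double bond, and C5-O4 drops to a single bond. The product is a neutral five-membered ring closed by the new bond; C1 now bears O4 beside N7, and the formal charges on N7 and N6 are gone.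

Of this reaction's class 30 reactions are computed by us and summarised on a card (the numbers of one class's reactions, counted together); each is, as drawn, a ring closure of an N-acyl nitrile imine to a 1,3,4-oxadiazole; all of them start from a nitrile imine whose nitrile carbon bears a carbon group and whose end nitrogen bears an acyl group, an alkoxycarbonyl group or a carbonyl group with a group bound through sulfur. A barrier counts from the minimum at the reactant end of the path; all energies are electronic, at ωB97M-V/def2-TZVP//B3LYP-D3(BJ)/def2-SVP in the gas phase. The card's barriers have a median of 4.9 kcal/mol; eight of ten lie between 4.3 kcal/mol and 5.7 kcal/mol. On its own members, one left out at a time, the card's estimate errs by 0.6 kcal/mol on the mean and stays within two kcal/mol for 93% of them. Made without this reaction, the estimate is 4.9 kcal/mol. This reaction's own calculation finds a barrier of 4.0 kcal/mol. Against the card's middle eight tenths this barrier lies under the span's lower end. The estimate came out 0.9 kcal/mol too high, a miss larger than the card's mean error of 0.6 kcal/mol. At the saddle point, in eight of ten of the card's reactions C1-O4 measures between 2.26 Å and 2.33 Å; the card's estimate is 2.32 Å, the calculated length 2.35 Å.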